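Groups first, straight from the drawing: `CCC[C:4](=[CH2:9])[CH2:2][O:5][S@:7](C)=O>>CCC[C:4]([CH2:9][S@@:7](C)(=O)=[O:5])=[CH2:2]`. On the left, C4 carries a propyl chain, a double bond to the methylene end C9 and a single bond to C2, itself a methylene group. C2 is bonded to O5, and O5 to S7. Besides O5, S7 bears a methyl group and one oxo oxygen. As drawn, from left to right, this step is a [2,3] rearrangement of an allyl sulfinate to an allyl sulfone. In the product, S7 is bonded to C9, the methyl group and two oxo oxygens, one of which is O5. C2 is now the methylene end of the alkene. C9-S7 forms, joining the sulfur to the old methylene end. C2-O5 breaks, leaving O5 bonded to S7 alone. O5-S7 rises to a double bond. C4-C2 rises to a double bond, and C9-C4 drops to a single bond. At the saddle point the reacting atoms form a ring of five atoms. Every barrier here is an electronic energy at B3LYP-D3(BJ)/def2-SVP; the zero of every barrier is the reactant at its lowest located minimum; a solvent model enters by single points alone, on the geometries optimised in the gas phase. For this step a barrier of 37.9 kcal/mol in the gas phase stands beside one of 34.7 kcal/mol in a conductor-like polarizable continuum model of acetonitrile: the change of medium shifts the barrier by -3.2 kcal/mol. Taking the 96 counted steps of the class together, the median of the shifts is -3.2 kcal/mol, and -4.4 kcal/mol to -2.5 kcal/mol is the span of eight in ten; this step is one of the counted; it lies within that span. With a further step of the class in view, its barrier in the gas phase less 3.2 kcal/mol stands for the one in the conductor-like model of acetonitrile; the margin on that is 1.2 kcal/mol (so far does the span reach from its median); the margin is as wide as the shift scatters in the class and says nothing of a model's accuracy. Put to this step, the rule gives 37.9 kcal/mol less 3.2 kcal/mol, or 34.7 kcal/mol: to the tenth the barrier computed in the conductor-like model of acetonitrile; without the 3.2 kcal/mol of the rule the gap is 3.2 kcal/mol.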